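How does the barrier of this ring closure change when the group on one terminal carbon of the diene is swapped, and what changes along with it?

Let us begin with the drawing, and take the ethylthio member as our example: `CCS/[CH:4]=[CH:6]/[CH:2]=[CH2:1].N#C[C:7](C#N)=[CH2:8]>>CCS[C@@H:4]1[CH:6]=[CH:2][CH2:1][CH2:8][C:7]1(C#N)C#N`. The diene is the chain C1, C2, C6, C4. C4 carries the ethylthio group, and C1 is a bare methylene. The partner is `[CH2:8]=[C:7](C#N)C#N`, an alkene in which C7 carries two cyano groups and C8 is a bare methylene. Now read across the arrow. C1-C8 forms and C4-C7 forms, and these two new bonds close a six-membered carbon ring in the product. C2-C6 rises to a double bond, while C1-C2, C6-C4 and C8-C7 each drop to a single bond. At the transition state the reacting atoms form a ring of six atoms, in every member of the series.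

What differs from member to member? The group on C4, and nothing else. Compare the methoxy diene `[CH2:1]=[CH:2]/[CH:6]=[CH:4]/OC`, the nitro diene `[CH2:1]=[CH:2]/[CH:6]=[CH:4]/[N+](=O)[O-]` and the chloro diene `[CH2:1]=[CH:2]/[CH:6]=[CH:4]/Cl`. The group stands directly on a reacting atom, and that atom meets the carbon with the two cyano groups. Sorted by the atom bonded to C4, the members fall into five groups: sulfur in the ethylthio, methylthio and methylsulfonyl members; oxygen in the methoxy and acetoxy members; nitrogen in the nitro member; a halogen in the bromo, fluoro and chloro members; and carbon in the methoxymethyl and cyclopropyl members.

Two questions are open now. How high is the barrier for each member, and which feature of the transition state goes along with it?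

Take the barriers in pairs. Energies are given in electronic energy at ωB97M-V/def2-TZVP//B3LYP-D3(BJ)/def2-SVP in the gas phase and a barrier is counted from the separated molecules, unless something else is named. Start with one sulfur group and one oxygen group: the barrier in electronic energy above the separated molecules at ωB97M-V/def2-TZVP//B3LYP-D3(BJ)/def2-SVP in the gas phase for the ethylthio member, 6.9 kcal/mol, and that for the methoxy member, 7.5 kcal/mol, are about the same. Among the halogens, the barrier in electronic energy above the separated molecules at ωB97M-V/def2-TZVP//B3LYP-D3(BJ)/def2-SVP in the gas phase for the fluoro member, 13.2 kcal/mol, and that for the chloro member, 13.5 kcal/mol, are about the same. Staying with sulfur, the barrier in electronic energy above the separated molecules at ωB97M-V/def2-TZVP//B3LYP-D3(BJ)/def2-SVP in the gas phase for the methylsulfonyl member, 16.0 kcal/mol, is higher than that for the methylthio member, 6.0 kcal/mol. Setting a halogen beside a carbon group, the barrier in electronic energy above the separated molecules at ωB97M-V/def2-TZVP//B3LYP-D3(BJ)/def2-SVP in the gas phase for the bromo member, 13.8 kcal/mol, is higher than that for the methoxymethyl member, 10.9 kcal/mol. Setting oxygen beside nitrogen, the barrier in electronic energy above the separated molecules at ωB97M-V/def2-TZVP//B3LYP-D3(BJ)/def2-SVP in the gas phase for the acetoxy member, 10.7 kcal/mol, is lower than that for the nitro member, 19.2 kcal/mol. The remaining member shows an 8.5 kcal/mol barrier in electronic energy above the separated molecules at ωB97M-V/def2-TZVP//B3LYP-D3(BJ)/def2-SVP in the gas phase for the cyclopropyl member. The eleven values span a range of 13.2 kcal/mol between the lowest and the highest value of the barrier in electronic energy above the separated molecules at ωB97M-V/def2-TZVP//B3LYP-D3(BJ)/def2-SVP in the gas phase in the series.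

Next, the bonds themselves. A word on the measure comes here: the bond orders are of Wiberg's kind, in the IAO basis, at B3LYP-D3(BJ)/def2-SVP. Which of the two new bonds has come further at the transition state? Take the methylthio member: C1-C8 has made 45% of its change in bond order at the transition state of the methylthio member, and C4-C7 has made 9% of its change in bond order. Take the nitro member as well: C1-C8 has made 50% of its change in bond order at the transition state of the nitro member, and C4-C7 has made 18% of its change in bond order. As for the place of the saddle point on the path, the transition state is early in all eleven members.

Now look at the distance between the two atoms that carry the group and the cyano groups, sorted as before. With sulfur on C4, the optimised structures give C4-C7 at 2.88 Å at the transition state of the ethylthio member, C4-C7 at 2.87 Å at the transition state of the methylthio member and C4-C7 at 2.79 Å at the transition state of the methylsulfonyl member. With oxygen on C4, they give C4-C7 at 2.86 Å at the transition state of the methoxy member and C4-C7 at 2.75 Å at the transition state of the acetoxy member, and with nitrogen, C4-C7 at 2.68 Å at the transition state of the nitro member. The halogens give C4-C7 at 2.77 Å at the transition state of the bromo member, C4-C7 at 2.73 Å at the transition state of the fluoro member and C4-C7 at 2.75 Å at the transition state of the chloro member. With carbon on C4, we find C4-C7 at 2.83 Å at the transition state of the methoxymethyl member and C4-C7 at 2.87 Å at the transition state of the cyclopropyl member.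

Does this distance at the transition state go along with the barrier?

Among the eleven members, in thirty-seven of the forty pairs that differ in both, the lower barrier in electronic energy above the separated molecules at ωB97M-V/def2-TZVP//B3LYP-D3(BJ)/def2-SVP in the gas phase goes with the longer C4-C7 distance at the transition state, in the other three with the shorter; in eight further pairs the barrier differs though that distance does not.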